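`C=[C:9]([CH:8]=[CH2:7])[C:3](C)(C)[CH3:5]`

Notes to self, retro-ene fragmentation. The ring of reacting atoms at the saddle point has six members: H5, C5, C3, C9, C8, C7. Reading it off the labelled reactant `C=[C:9]([CH:8]=[CH2:7])[C:3](C)(C)[CH3:5]`: C5 is one methyl carbon of the tert-butyl group and carries H5, C3 is the quaternary carbon, C9 is the diene carbon that holds the tert-butyl group, and C8 and C7 are the vinyl arm, with C7 as its methylene end.

Bond bookkeeping around that ring. C7-H5 forms. C5-H5 breaks. C3-C9 breaks, and the molecule falls into two fragments. C3-C5 rises to a double bond, which gives `C=C(C)C`. C9-C8 rises to a double bond while C8-C7 drops to a single bond. C9 keeps the methylene double bond it already had, so the second fragment is the allene `C=[C:9]=[CH:8][CH3:7]`, with C7 now a methyl carbon.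

Two sigma bonds are given up and a cumulated diene is made. How high is the barrier for that, and how does the number differ from one level to another?

Convention for everything below: the level is B3LYP-D3(BJ)/def2-SVP in the gas phase and the energies are given in electronic energy, unless something else is named; a barrier is counted from the minimum at the reactant end of the path. All structures were optimised at that level; the other two levels are single points on those structures.

Starting with the geometry's own level, the calculation finds a barrier in electronic energy above the minimum at the reactant end of the path at B3LYP-D3(BJ)/def2-SVP in the gas phase that comes to 65.7 kcal/mol. Across the step it has a 28.5 kcal/mol reaction energy in electronic energy between the minima at the two ends of the path at B3LYP-D3(BJ)/def2-SVP in the gas phase.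

Next level. The single points yield a barrier in electronic energy above the minimum at the reactant end of the path at M06-2X/def2-TZVP//B3LYP-D3(BJ)/def2-SVP in the gas phase that comes to 72.1 kcal/mol. Against the starting value, in electronic energy in the gas phase, the change from B3LYP-D3(BJ)/def2-SVP to M06-2X/def2-TZVP//B3LYP-D3(BJ)/def2-SVP raises the barrier, counted from the minimum at the reactant end of the path, by 6.4 kcal/mol. The step itself comes with a 28.4 kcal/mol reaction energy in electronic energy between the minima at the two ends of the path at M06-2X/def2-TZVP//B3LYP-D3(BJ)/def2-SVP in the gas phase.

Third level. Here the same structures carry a barrier in electronic energy above the minimum at the reactant end of the path at ωB97M-V/def2-TZVP//B3LYP-D3(BJ)/def2-SVP in the gas phase that comes to 73.8 kcal/mol. For the two ends of the path I note a 29.3 kcal/mol reaction energy in electronic energy between the minima at the two ends of the path at ωB97M-V/def2-TZVP//B3LYP-D3(BJ)/def2-SVP in the gas phase. As for the shift, in electronic energy in the gas phase, the change from B3LYP-D3(BJ)/def2-SVP to ωB97M-V/def2-TZVP//B3LYP-D3(BJ)/def2-SVP raises the barrier, counted from the minimum at the reactant end of the path, by 8.1 kcal/mol.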